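What has to happen to the bonds in `CC(=O)[C:2]#[N+:3][O-:8].CO[C:5]#[CH:1]>>CO[c:5]1[o:8][n:3][c:2](C(C)=O)[cH:1]1`, and how high is the barrier on the way there?

Let us start with the bonds, one at a time. Two bonds have to form: C2-C1 forms and O8-C5 forms. Nothing on the drawing breaks outright, so every atom that is joined to a neighbour in a reactant stays joined to it in the product.

Now find those atoms in the structures. In `CC(=O)[C:2]#[N+:3][O-:8]`, C2 is the carbon that carries the acetyl group and is triply bonded to N3, and O8 is the oxygen on N3. As drawn, N3 has a formal plus charge and O8 a formal minus charge. In `[CH:1]#[C:5]OC`, C1 is the end of the triple bond that bears the hydrogen, and C5 is the other end, which bears the methoxy group.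

Next, look at the product, `CO[c:5]1[cH:1][c:2](C(C)=O)[n:3][o:8]1`. Walk around it from O8 to C5, on to C1, on to C2, on to N3 and back to O8, and you have traced a ring of five atoms. Written with localised bonds, that ring has a double bond between C2 and N3 and another between C1 and C5, so each of these two triple bonds of the reactants appears as a double bond in the product. The link between N3 and O8 is drawn single on both sides, and the formal charges are gone. The acetyl group stays on C2, the methoxy group stays on C5 and the hydrogen stays on C1, which places C1 between the two substituted carbons. The bonds inside the acetyl and methoxy groups stand unchanged in the drawing.

Between these two ends lies the saddle point, where the reacting atoms form a ring of five atoms. So the question to settle is how high that saddle point stands.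

Energies are electronic, at B3LYP-D3(BJ)/def2-SVP; the barrier is counted from the complex of the two partners; each number in a solvent rests on single points at the gas-phase geometries and is set against the gas phase; 0.5 kcal/mol or less counts as about the same.

For this step the calculation gives a barrier of 7.9 kcal/mol in the gas phase.

In acetonitrile the conductor-like model raises the barrier by 1.3 kcal/mol and SMD raises it by 1.8 kcal/mol.

In toluene the conductor-like model raises the barrier by 0.7 kcal/mol and SMD raises it by 1.0 kcal/mol.

Acetonitrile leaves the barrier 0.6 kcal/mol above where toluene leaves it, both in the conductor-like model.

The charges are IAO charges.

The labelled atoms are C2, N3 and O8 in `CC(=O)[C:2]#[N+:3][O-:8]` and C1 and C5 in `[CH:1]#[C:5]OC`, and at them C2-C1 and O8-C5 form, while C2-N3 and C1-C5 go from triple as drawn to double as drawn.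

The labelled atoms bear 0.12 e less charge, whatever its sign, at the transition state than at the reactant end of the path.

In every 100 steps computed alike whose labelled atoms bear over 0.10 e less charge, signs aside, at the transition state, acetonitrile in the conductor-like model lowers the barrier in 31, raises it in 34 and leaves it about the same in 35: this step belongs to the 34 with the higher barrier; in SMD acetonitrile raises this step's barrier.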